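`C[C@H:2]([C:7](CC#N)=[O:6])[Si:5](C)(C)C>>C/[CH:2]=[C:7](\CC#N)[O:6][Si:5](C)(C)C`

`C[C@@H:2]([C:7](C=O)=[O:6])[Si:5](C)(C)C>>C/[CH:2]=[C:7](\C=O)[O:6][Si:5](C)(C)C`

One class holds both reactions shown: taken from left to right as drawn, either one is a 1,3-shift of a silyl group from carbon to oxygen.

In the cyanomethyl member and the formyl member alike, the same four atoms carry the bond changes: Si5, C2, C7 and O6. On the left-hand side of each reaction stands a ketone: C7 is a carbonyl carbon, double-bonded to O6 and single-bonded to C2, while C2 bears a methyl group, a hydrogen and, through Si5, the trimethylsilyl group. On the right-hand side stands a silyl enol ether: C2 and C7 are joined by a double bond, and O6 links C7 to the silicon. The right-hand side has a new Si5-O6 bond, and the Si5-C2 bond is gone; C2-C7 rises to a double bond, and C7-O6 drops to a single bond. The one group that is changed sits on C7, an atom whose bonds change, on both sides of each reaction. In the cyanomethyl member, a methylene carbon is bonded to C7 and bears the cyano group; in the formyl member, the formyl carbon is bonded directly to C7.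

A difference of 1.0 kcal/mol or less is too close to call; above that, the lower reaction energy is the more negative or less positive one; in the solvent model no structure is relaxed again: reactants and products stand as optimised in the gas phase; a reaction energy is, for both members, the difference between the reactant and the product, each at its lowest located minimum, left-hand side subtracted from right-hand side; neither the kind of energy nor the level changes: each number is an electronic reaction energy at B3LYP-D3(BJ)/def2-SVP. In the gas phase the cyanomethyl member shows a reaction energy of -9.4 kcal/mol, the formyl member one of -15.7 kcal/mol, so that the formyl member lies 6.3 kcal/mol lower. The cyanomethyl member has a reaction energy of -8.6 kcal/mol in a conductor-like polarizable continuum model of toluene, the formyl member one of -15.0 kcal/mol: the formyl member is lower in reaction energy by 6.4 kcal/mol. Run the formyl member's reaction forwards and the cyanomethyl member's backwards, on paper: the energy of that exchange is the formyl member's reaction energy less the cyanomethyl member's. From the gas phase to the conductor-like model of toluene, +0.8 kcal/mol is the shift of the cyanomethyl member's reaction energy and +0.7 kcal/mol that of the formyl member's; the difference reads -6.3 kcal/mol in the gas phase and -6.4 kcal/mol in the conductor-like model of toluene and so changes by 0.1 kcal/mol. Within the class (196 counted pairs from 185 reactions), one reaction energy shifts by 1.0 kcal/mol and a pair's difference by 0.2 kcal/mol (median sizes); in eight pairs out of ten the difference changes by 0.4 kcal/mol at most; 145 pairs can be ranked in the gas phase, and in the conductor-like model of toluene the ranking is unchanged in 143, reversed in none and lost, as too close, in 2; this pair was itself counted. Given a further pair from this class, the difference in the gas phase is kept as the estimate in the conductor-like model of toluene, with 0.4 kcal/mol either way covering eight cases out of ten; of the 145 ranked pairs the ranking survives in 143; for a single reaction energy the median shift is 1.0 kcal/mol, two times the difference's 0.2 kcal/mol or more; agreement between the two settings is counted; the accuracy of the continuum model is a separate matter. In this pair the difference changes by 0.1 kcal/mol, within the rule's 0.4 kcal/mol; the ranking is the same both times: the formyl member lies lower in the gas phase and in the conductor-like model of toluene.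

How often such an estimate holds was counted on some computed cases of the class; for further cases it may hold less often.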